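Bonds to be made and broken are read from the labels of `C[CH:9]([C:6](=O)O)[C:8]([N:1]=[CH2:4])=[CH2:5]>>C[CH-:9][C:8]([N+:1]([C:6](=O)O)=[CH2:4])=[CH2:5]`. What changes in this step is this: a carbon-nitrogen bond forms and a carbon-carbon bond breaks; the class of this step holds steps that start from one molecule, taken from two public data sets and computed anew, that share one pattern of such changes with it. The sorting looks at the changing bonds and at which of them share an atom, at nothing beyond in the molecule; the members hold up to 10 non-hydrogen atoms. The reactant is a single neutral open-chain molecule, and its heavy atoms are six carbons, one nitrogen and two oxygens. N1 has two carbon neighbours: C4, a methylene end joined to it by a double bond, and C8. C8 bears another methylene end, C5, through a carbon-carbon double bond, and its third neighbour is C9. C9 is a saturated carbon that carries one hydrogen, a methyl group and C6. C6 is the carbon of a carboxylic acid group, with one doubly bonded oxygen and one hydroxyl oxygen. C9 and N1 are both neighbours of C8, and these two atoms are the old and the new partner of C6. In the step, C9-C6 breaks and C6-N1 forms as a single bond, which places the carboxylic acid group on the nitrogen. The product is overall neutral and carries two formal charges: N1 now has three carbon neighbours and a positive charge, while C9, left with its hydrogen, its methyl group and C8, has a negative charge.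

Measured from the minimum at the reactant end of the path, the two barriers share one level, B3LYP-D3(BJ)/def2-SVP in the gas phase, which also gave geometries and harmonic frequencies; in this class one molecule passes through the saddle point. To the electronic barrier is added the change in zero-point energy, the energy that a molecule's vibrations keep even at absolute zero. A correction of -2.6 kcal/mol leads from this step's barrier of 59.0 kcal/mol in electronic energy to 56.4 kcal/mol with zero-point energy. 250 of this class's steps give a median correction of -2.1 kcal/mol; their middle four fifths span -3.1 kcal/mol to -1.7 kcal/mol; the step told here lies inside that range. With 2.1 kcal/mol taken off, the electronic barrier met the barrier with zero-point energy within 1.0 kcal/mol in at least four of five counted steps; the same serves for a further step of the class. Here: 59.0 kcal/mol less 2.1 kcal/mol leaves 56.9 kcal/mol, against 56.4 kcal/mol computed: 0.5 kcal/mol apart, inside the margin.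

How often such an estimate holds was counted on some computed cases of the class; for further cases it may hold less often.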